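In `COc1ccc([CH:4]=[N+:1]=[N-:2])cc1.FC(F)(F)OC[C:6]#[CH:9]>>COc1ccc([C@@H:4]2[N:1]=[N:2][C:6](COC(F)(F)F)=[CH:9]2)cc1`, the bonds that have to be made are C4-C9 and N2-C6. As drawn, from left to right, this step is a 1,3-dipolar cycloaddition of a diazo compound to an alkyne. And the bonds to be broken? Nothing is severed outright as drawn: C4-N1 drops to a single bond, and C9-C6, a triple bond in the alkyne, is a double bond in the product. Now take each molecule in turn. What sits at C4 in the diazo compound? One hydrogen and an aromatic ring that carries a methoxy group para to C4. C4 is double-bonded to N1, which carries the formal positive charge, and N1 is bonded to the terminal atom N2, which carries the formal negative charge. The other molecule is a terminal alkyne: C9 carries one hydrogen, and C6 carries a methylene group whose oxygen bears a trifluoromethyl group. Which alkyne carbon meets C4? You can read that off the drawing: it is C9, the carbon with the hydrogen. What do you have in the product? A five-membered ring of C4, N1, N2, C6 and C9, with neither formal charge left. C4 is now a stereocentre, bonded to its hydrogen, the aromatic ring, N1 and C9, and the product is drawn as a single enantiomer.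

A solvent model enters by single points alone, on the geometries optimised in the gas phase; every barrier is taken from the separated molecules; the level is B3LYP-D3(BJ)/def2-SVP throughout, and the kind of energy is electronic. The barrier of this step is 8.7 kcal/mol in the gas phase, 9.5 kcal/mol in a conductor-like polarizable continuum model of toluene: a change of +0.8 kcal/mol. Looking at all 739 counted steps of this class, a median shift of +1.0 kcal/mol is found, and a span of +0.1 kcal/mol to +1.7 kcal/mol for eight of ten; this step belongs to those counted and lies within that span. As for a further step of this class, its barrier in the gas phase plus 1.0 kcal/mol stands for the one in the conductor-like model of toluene; the margin on that is 0.9 kcal/mol, the span's greatest distance from the median; what the margin covers is the shift's spread among the counted steps, not a model's error; more than half of the median shift is margin here (0.9 kcal/mol of 1.0 kcal/mol): the direction carries to a further step, the size much less so. On the present step 8.7 kcal/mol plus 1.0 kcal/mol comes out at 9.7 kcal/mol; the barrier computed in the conductor-like model of toluene is 9.5 kcal/mol; the two lie 0.2 kcal/mol apart, inside the margin; the barrier in the gas phase, left as it is, lies 0.8 kcal/mol from the value computed in the conductor-like model of toluene.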